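`CC(=O)[CH:9]=[N+:3]=[N-:1].C/[N:6]=[CH:7]/CC(F)F`

Which bonds change when a diazo compound and an imine join into one molecule, and what stands at the atoms that react?

The ring of atoms in which the bonds change runs C9, N3, N1, N6, C7 and back to C9, in the reaction `CC(=O)[CH:9]=[N+:3]=[N-:1].C/[N:6]=[CH:7]/CC(F)F>>CC(=O)[C@H:9]1[N:3]=[N:1][N:6](C)[C@H:7]1CC(F)F`. The step drawn here, read from left to right, is a 1,3-dipolar cycloaddition of a diazo compound to an imine.

On the left stands the diazo compound `CC(=O)[CH:9]=[N+:3]=[N-:1]`. Its chain of C9, N3 and N1 is drawn with two double bonds, a formal positive charge on N3 and a formal negative charge on N1. C9 carries an acetyl group and one hydrogen. The second molecule is the imine `C/[N:6]=[CH:7]/CC(F)F`, with its double bond between C7 and N6. N6 carries a methyl group, and C7 carries one hydrogen and a difluoroethyl group, which is drawn trans to that methyl group.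

On the right stands one molecule, `CC(=O)[C@H:9]1[N:3]=[N:1][N:6](C)[C@H:7]1CC(F)F`, with a five-membered ring. Two bonds are new: C9-C7 forms between the two carbons, and N1-N6 forms between the end nitrogen of the diazo compound and the imine nitrogen. C9-N3 drops to a single bond, and C7-N6 drops to a single bond. N3 and N1 carry no formal charge on this side. C9 and C7 are drawn as stereocentres, with the acetyl group on C9 and the difluoroethyl group on C7.

The level is B3LYP-D3(BJ)/def2-SVP in the gas phase, for geometries and harmonic frequencies too; the two reaction energies told here are taken between the separate, relaxed molecules of the two sides, as the product side's energy less the reactant side's; throughout this class two molecules become one. This step's reaction energy: -18.7 kcal/mol in electronic energy, -13.7 kcal/mol with zero-point energy; the correction is +5.0 kcal/mol. The correction is a change in zero-point energy, the energy that every vibration keeps even at absolute zero: where two molecules join, part of their translation and rotation turns into new vibrations, which add to the product side's zero-point energy. Over 22,029 computed steps of every class in which two molecules become one (up to 28 non-hydrogen atoms), the middle one of the corrections is +4.5 kcal/mol; four in five stay between +3.4 kcal/mol and +5.6 kcal/mol; where no class is known, add 4.5 kcal/mol to the electronic reaction energy and keep a margin of 1.1 kcal/mol. That count is mostly of cycloadditions, though, and a whole class of any kind can lie outside its margin. In this one class 68 steps are counted: median correction +4.9 kcal/mol, four fifths of them between +4.3 kcal/mol and +5.5 kcal/mol; this step's own correction lies inside that range. Knowing the class sharpens the estimate: add 4.9 kcal/mol to the electronic reaction energy of a further step to reach the one with zero-point energy, margin 0.6 kcal/mol (how far that range reaches from its median); such a margin covers the correction alone and says nothing of how accurate either reaction energy is. For this step the count of molecules alone leads to -14.2 kcal/mol, the calculation to -13.7 kcal/mol: a gap of 0.5 kcal/mol, inside the count's margin of 1.1 kcal/mol. By the class's rule the estimate is -18.7 kcal/mol plus 4.9 kcal/mol, or -13.8 kcal/mol: a gap of 0.1 kcal/mol to the computed -13.7 kcal/mol, inside that rule's margin of 0.6 kcal/mol; the nearer estimate is the class's.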